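`C[NH:9][N:1](C)[CH2:5][CH:4]=O`

Four atoms make up the ring in which everything happens at the saddle point: N1, N9, C4 and C5. In the starting hydrazine `C[NH:9][N:1](C)[CH2:5][CH:4]=O`, N1 carries a methyl group, the methylamino nitrogen N9 and the methylene carbon C5, and C5 in turn holds the aldehyde carbon C4. Read round, that is N9 to N1, N1 to C5, C5 to C4, and only the gap between C4 and N9 is open.

The products tell what has to change. N9-C4 forms, which hands the formyl group over to the methylamino nitrogen and gives the formamide `C[NH:9][CH:4]=O`. C5-C4 breaks and N1-N9 breaks, so the molecule falls into two parts. What remains of N1 and C5 is the imine `C[N:1]=[CH2:5]`, where C5-N1 rises to a double bond. One new bond and two lost ones, all within the same step.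

For somebody who wants to use a computed number, two things are open. How high is the climb to this four-membered arrangement? And how does the answer differ with the level that is asked? The saddle point and the minima on both sides of it were optimised once only, and the other levels are single points on those structures. The convention for all the energies comes next: the level is B3LYP-D3(BJ)/def2-SVP in the gas phase and the energies are given in electronic energy, unless something else is named; a barrier is counted from the minimum at the reactant end of the path.

As for the height of the climb, the barrier in electronic energy above the minimum at the reactant end of the path in the gas phase, always with the saddle point and the minima on both sides as optimised at B3LYP-D3(BJ)/def2-SVP, comes to 54.5 kcal/mol at B3LYP-D3(BJ)/def2-SVP, 55.0 kcal/mol at B3LYP/def2-SVP and 61.5 kcal/mol at M06-2X/def2-TZVP.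

Then the reaction energies. At the geometry's own level the calculation finds a reaction energy of -22.7 kcal/mol in electronic energy between the minima at the two ends of the path at B3LYP-D3(BJ)/def2-SVP in the gas phase. Next comes a reaction energy of -24.0 kcal/mol in electronic energy between the minima at the two ends of the path at B3LYP/def2-SVP//B3LYP-D3(BJ)/def2-SVP in the gas phase. The third level yields a reaction energy of -21.2 kcal/mol in electronic energy between the minima at the two ends of the path at M06-2X/def2-TZVP//B3LYP-D3(BJ)/def2-SVP in the gas phase.

What remains is the shift in the barrier, level by level. Set against B3LYP-D3(BJ)/def2-SVP, B3LYP/def2-SVP//B3LYP-D3(BJ)/def2-SVP moves the barrier, counted from the minimum at the reactant end of the path, by 0.4 kcal/mol, which counts as about the same, both in electronic energy in the gas phase. Set against B3LYP-D3(BJ)/def2-SVP, M06-2X/def2-TZVP//B3LYP-D3(BJ)/def2-SVP raises the barrier, counted from the minimum at the reactant end of the path, by 7.0 kcal/mol, both in electronic energy in the gas phase.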